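Read the groups on the reacting atoms off `Fc1cccc([C@@H:6]([CH3:1])[O:2][CH:8]=[O:9])c1>>Fc1cccc([CH:6]=[CH2:1])c1.[O:2]=[CH:8][OH:9]`. C6 carries the fluorophenyl ring, the methyl carbon C1 and the ester oxygen O2. C1 carries H1. O2 is joined to the formyl carbon C8, and C8 carries the carbonyl oxygen O9.

H1-O9 forms. H1-C1 breaks and C6-O2 breaks. C1-C6 rises to a double bond, O2-C8 rises to a double bond, and C8-O9 drops to a single bond. At the transition state the reacting atoms form a ring of six atoms.

The step drawn here, read from left to right, is an ester pyrolysis (syn elimination of an acid from a carboxylic or carbonic ester).

The forecaster reasoned that the cyclic arrangement would shift all at once through no discrete intermediate, with a single stage and one transition state. The forecaster expected the hydrogen to lengthen away from C1 before it came close to O9, so H1-C1 should change before H1-O9. The forecaster pictured the ring on C6 helping the departure of O2, so C6-O2 should run ahead of the hydrogen transfer. The forecaster judged that the carbon-oxygen stretch would make the transition state product-like and that the hydrogen transfer would make it reactant-like. The forecaster concluded that the two would average to a central position. The forecaster thought that the ring on C6 would lower the barrier relative to a simple alkyl formate.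

For all that comes next, the level is B3LYP-D3(BJ)/def2-SVP in the gas phase and the energies are given in electronic energy, unless something else is named; a barrier is counted from the minimum at the reactant end of the path. Bond orders are Wiberg bond orders in the IAO basis.

How do H1-O9, H1-C1 and C6-O2 stand on the way up the path? 24% into the stretch of the path in which the bonds change, the electronic energy at B3LYP-D3(BJ)/def2-SVP in the gas phase stands at 25.4 kcal/mol above the minimum at the reactant end of the path; H1-O9 is 1.85 Å long (bond order 0.05), H1-C1 is 1.09 Å long (0.87), C6-O2 is 1.83 Å long (0.67).

Where does the transition state lie? The transition state lies at 65% of the stretch of the path in which the bonds change. The blind forecast that the transition state would be central holds: judged by how far the bond changes have come at the transition state, 51% on average (under 40% early, over 60% late), the transition state is central; the per cent of the stretch says where it lies on the way, which is another measure.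

Do the three drawn bonds change together or one after the other? C6-O2 reaches half of its change at 53% of the stretch of the path in which the bonds change, H1-C1 reaches half of its change at 67% of that stretch, and H1-O9 reaches half of its change at 69% of that stretch. On the sequence of the two bonds at H1, the blind forecast that H1-C1 would change before H1-O9 along the path stays open: the calculation does not settle it.

How many stages does the path have? The forecast that the path would run in one stage holds: the path has a single stage.

What do H1-O9, H1-C1 and C6-O2 look like beyond the transition state? 94% into the stretch of the path in which the bonds change, the electronic energy at B3LYP-D3(BJ)/def2-SVP in the gas phase stands at 22.6 kcal/mol above the minimum at the reactant end of the path; H1-O9 is 0.99 Å long (bond order 0.74), H1-C1 is 1.76 Å long (0.09), C6-O2 is 2.32 Å long (0.04).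

At 94% of that stretch the path is not yet at its end: the energy there lies 13.9 kcal/mol above the minimum at the product end of the path. The whole step comes to an 8.7 kcal/mol reaction energy in electronic energy between the minima at the two ends of the path at B3LYP-D3(BJ)/def2-SVP in the gas phase.

How high is the barrier? The calculation gives a 47.1 kcal/mol barrier in electronic energy above the minimum at the reactant end of the path at ωB97M-V/def2-TZVP//B3LYP-D3(BJ)/def2-SVP in the gas phase. Beside it stands a 41.2 kcal/mol barrier in electronic energy above the minimum at the reactant end of the path at B3LYP-D3(BJ)/def2-SVP in the gas phase. The blind forecast of 40.0 kcal/mol for the barrier in electronic energy above the minimum at the reactant end of the path at B3LYP-D3(BJ)/def2-SVP in the gas phase lies 1.2 kcal/mol under the calculated value and counts as a hit.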